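The forecaster reasoned from the drawing that this six-membered ring would throw out carbon dioxide and leave a conjugated diene. The bookkeeping can be read straight off the structures. The ring of `O=[C:1]1[O:6][CH2:4][CH:8]=[CH:3][C@@H:2]1c1ccoc1` runs through C1, O6, C4, C8, C3 and C2. C1 is the carbon of the ester group, O6 is the ring oxygen, C4 is a methylene carbon, C3 and C8 share the ring double bond, and C2 carries the furan ring. Two bonds break, C2-C1 and C4-O6. C3-C8 drops to a single bond, while C2-C3 and C8-C4 rise to double bonds. O6-C1 rises to a double bond as well, and the products are `O=C=O` and `C=C/C=C/c1ccoc1`.

The forecaster pictured six electrons moving around the ring in one single move. It assumed this would be the reverse of a hetero Diels-Alder addition. The forecaster then argued that the furan ring would take up partial radical or carbanionic character at C2 as C2-C1 lengthened. It also reasoned that the new C2-C3 double bond would gain conjugation with the furan. The forecaster mistook C4-O6, which is in fact allylic, for a plain bond from an alkyl carbon to an ester oxygen, with no such help at C4. It therefore expected C2-C1 to be the more stretched of the two at the transition state, with C4-O6 lagging somewhat but clearly on its way. The forecaster reasoned that the barrier would be set by the cost of breaking two ring bonds in one thermal move. It thought both bonds would be long at the top of the climb, and it expected the carbon dioxide unit to be still bent there. The diene would not yet be conjugated at that point, so the forecaster concluded that the transition state would sit centrally on the path.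

Now to the computed structures. The calculation locates a saddle point with a single imaginary frequency of 659i cm-1, and the path runs in one stage. C2-C1 makes up 65% of the stretching of the two breaking bonds in the imaginary mode, and C4-O6 makes up 35% of the stretching of the two breaking bonds in the imaginary mode.

Take the carbon-carbon bond. It comes with a C2-C1 distance of 1.54 Å at the reactant end of the path and a C2-C1 distance of 1.88 Å at the transition state. The forecast of 2.25 Å for C2-C1 was 0.37 Å too long.

On the oxygen side, the path runs from a C4-O6 distance of 1.43 Å at the reactant end of the path to a C4-O6 distance of 2.04 Å at the transition state. The forecast of 2.05 Å for C4-O6 was 0.01 Å too long, which counts as a hit.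

How far have the bonds come at that point? By bond order is meant the Wiberg bond order in the IAO basis, by charge the IAO charge, at B3LYP-D3(BJ)/def2-SVP. The two breaking bonds stand at a C2-C1 bond order of 0.52 at the transition state and a C4-O6 bond order of 0.35. Around the rest of the ring, the optimised structure has a C2-C3 bond order of 1.28, a C8-C4 bond order of 1.44 and a C3-C8 bond order of 1.46. The unit that leaves has an O6-C1 bond order of 1.51. Its carbon C1 carries a charge of 0.51 e on C1 at the reactant end of the path and a charge of 0.53 e on C1 at the transition state, and its oxygen O6 carries a charge of -0.33 e on O6 at the reactant end of the path and a charge of -0.40 e on O6 at the transition state. C2-C1 has made 45% of its change in bond order, and C4-O6 has made 62% of its change in bond order. Put side by side, C4-O6 is further along than C2-C1 at the transition state. The blind forecast that C2-C1 would be the more stretched, with C4-O6 lagging, does not hold. The two breaking bonds have made 53% of their change in bond order on average at the transition state. The blind forecast that the transition state would be central holds: this is a central transition state.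

What remains is the energy. Unless something else is named, an energy here is an electronic energy at B3LYP-D3(BJ)/def2-TZVP on geometries from B3LYP-D3(BJ)/def2-SVP in the gas phase, and a barrier is counted from the minimum at the reactant end of the path. Between the two ends, the calculation has a reaction energy in electronic energy between the minima at the two ends of the path at B3LYP-D3(BJ)/def2-TZVP//B3LYP-D3(BJ)/def2-SVP in the gas phase that comes to -14.0 kcal/mol. The climb to the transition state comes out as a barrier of 34.1 kcal/mol in electronic energy above the minimum at the reactant end of the path at B3LYP-D3(BJ)/def2-TZVP//B3LYP-D3(BJ)/def2-SVP in the gas phase. The blind forecast of 36.0 kcal/mol for the barrier in electronic energy above the minimum at the reactant end of the path at B3LYP-D3(BJ)/def2-TZVP//B3LYP-D3(BJ)/def2-SVP in the gas phase was 1.9 kcal/mol too high, which counts as a hit. B3LYP-D3(BJ)/def2-TZVP puts this step's barrier too low: on the same geometries ωB97M-V/def2-TZVP gives 42.7 kcal/mol. On the same geometries ωB97M-V/def2-TZVP puts this step's reaction energy about 8 kcal/mol higher than B3LYP-D3(BJ)/def2-TZVP does, which would make it about -6 kcal/mol.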